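The bonds that have to be made and broken are read from the labelled reaction: `Fc1c(F)c(F)c([C@H:6]2[CH:8]=[CH:9][CH2:1][CH:3]=[CH:2]2)c(F)c1F>>Fc1c(F)c(F)c(-[c:6]2[cH:8][cH:9][cH:1][cH:3][cH:2]2)c(F)c1F.[H][H]`. The step drawn here, read from left to right, is a loss of dihydrogen from a cyclohexa-1,4-diene to an arene. The reactant `Fc1c(F)c(F)c([CH:6]2[CH:8]=[CH:9][CH2:1][CH:3]=[CH:2]2)c(F)c1F` contains a six-membered carbon ring, made up of C6, C8, C9, C1, C3 and C2. C8-C9 and C3-C2 are the two double bonds of this ring as drawn, and C6 and C1 are its two saturated carbons. Two ring atoms lie between C6 and C1 along either path around the ring. C6 bears H6 and a pentafluorophenyl group, so it is bonded to three carbons and one hydrogen. C1 is a methylene carbon that bears H1 and a second, unnamed hydrogen. C8, C9, C3 and C2 bear one hydrogen each. The pentafluorophenyl ring carries five fluorine atoms and no hydrogen, and none of its bonds stands among those that change. The same is true of the bond that joins this group to C6. Two bonds break, H6-C6 and C1-H1, and one bond forms, H6-H1, between the hydrogen from C6 and the hydrogen from C1. The products are dihydrogen `[H][H]` and the biaryl `Fc1c(F)c(F)c(-[c:6]2[cH:8][cH:9][cH:1][cH:3][cH:2]2)c(F)c1F`. The new feature of the biaryl is its unfluorinated arene ring: C6-C8, C6-C2, C9-C1 and C1-C3, single as drawn in the reactant, gain double-bond character, and C8-C9 and C3-C2 become arene ring bonds. C6 now bears the pentafluorophenyl group and no hydrogen, and C1 bears the one remaining hydrogen. Counted from the reactant at its lowest located minimum: electronic energies, gas phase, geometries from B3LYP-D3(BJ)/def2-SVP throughout. At B3LYP/def2-SVP this step's barrier is 48.0 kcal/mol, at B3LYP-D3(BJ)/def2-SVP 46.3 kcal/mol: a move by -1.7 kcal/mol. In its class, 73 steps computed alike, the same change comes to -2.3 kcal/mol in the median and to between -2.5 kcal/mol and -1.8 kcal/mol in eight of ten: this step lies over the upper end of that span. For a next step of this class computed alike: add the class's median to the barrier at B3LYP/def2-SVP and allow for 0.5 kcal/mol: so near the sum came to the barrier at B3LYP-D3(BJ)/def2-SVP in eight of ten or more of these steps. This step's own sum, 45.7 kcal/mol, misses its barrier at B3LYP-D3(BJ)/def2-SVP by 0.6 kcal/mol: more than the allowance.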